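How high is the barrier in `c1(=O)[nH]c(=O)c(C)cn1[C@H]1S[C@H]([C@@H]1CO)C[OH:5].[C:6](C(C)C)(=O)[n+:8]1ccc(N2CCCC2)cc1.C(C(=O)[O-:9])(C)C>>C(O)[C@@H]1[C@H](S[C@H]1C[O:5][C:6](=O)C(C)C)n1c([nH]c(c(c1)C)=O)=O.CC(C([OH:9])=O)C.C1CCN(c2cc[n:8]cc2)C1`, and what does its transition state look like?

The forecaster's first thought was of the two partners in the gas phase: a carboxylate there should be a strong base, and an acyl pyridinium ion should be a strong electrophile. The forecaster saw the drawings, the changing bonds, the method and the questions, but no number. It expected the pyrrolidino group on the ring to temper that electrophile. It thought the reactants would lie together as a tightly bound ion pair; it reasoned that part of that binding would be lost once the carboxylate had to reorganise to reach the proton. The forecaster argued that the loss of charge should drive the step, and it reasoned from that to a number for the barrier.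

Then it turned to the geometry. The forecaster pictured one transition state with proton transfer and carbon-oxygen bonding strongly coupled. It reasoned that the alcohol would become acidic only once bonded to C6, and it reasoned that the alcohol would become nucleophilic enough only once the carboxylate had pulled on its proton. It concluded that O5-C6 should be advanced at the transition state and longer than a normal single bond; it expected O5-H5 to be clearly stretched, with H5 nearer O5.

Now let us look at what was computed.

The step is an acyl transfer from an acyl pyridinium ion to an alcohol, with a carboxylate taking the proton.

The energies and coordinates are those of a neural network potential named OrbMol v2. The potential approximates ωB97M-V/def2-TZVPD. A small network taught on like steps at the potential's target DFT level adjusted the electronic energies and left the geometries unchanged.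

Barriers are counted from the minimum at the start of the path, in gas-phase electronic energy; in that minimum the molecules lie together as one complex.

So, how high is the climb? The computation yields a 14.4 kcal/mol barrier. The blind forecast of 11.0 kcal/mol for the barrier came out 3.4 kcal/mol too low. Next comes a -14.4 kcal/mol reaction energy from one end of the path to the other, the products lying together as one complex. The start is one located arrangement of the partners, in one conformer, which need not be the lowest.

On to the geometry, then. For the two bonds that break, the reactant shows C6-N8 of length 1.46 Å in the path's first minimum and an O5-H5 distance of 1.00 Å at the reactant end.

Take the new carbon-oxygen bond next. The computed structure shows O5-C6 of length 1.95 Å at the saddle. The guess of 1.62 Å for O5-C6 ended up 0.33 Å too short. The ester shows O5-C6 measuring 1.36 Å at the path's product end.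

To say how far a bond has come, we need one more measure. Bond orders are of Wiberg's kind, taken from GFN2-xTB. The saddle point has O5-C6 with a bond order of 0.30 at the transition state.

The other bond on C6 is C6-N8, and it breaks in this step. The transition state has C6-N8 of length 1.51 Å in the transition structure and C6-N8 with a bond order of 0.86.

That leaves the proton H5, which is bonded to O5 in the reactant and to O9 in the product. The saddle point has H5-O9 with a bond order of 0.43 in the transition structure and O5-H5 with a bond order of 0.40. The carboxylic acid shows an H5-O9 separation of 0.98 Å at the product end of the path. In distances, the transition state has H5-O9 of length 1.21 Å in the transition state and an O5-H5 distance of 1.19 Å at the transition state. The guess of 1.20 Å for O5-H5 came out 0.01 Å too long. Electronic energies include no zero-point energy, and a hydrogen moves in this step. At the end of this path the pyridine has left the carbon; a shallow tetrahedral adduct on the way is not ruled out at the reference level.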